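`COC/[CH:9]=[CH:6]/[CH:2]=[CH:4]/C.C[C:1]#[C:3]C#N>>COC[C@@H:9]1[CH:6]=[CH:2][C@H:4](C)[C:3](C#N)=[C:1]1C`

`CO/[CH:9]=[CH:6]/[CH:2]=[CH:4]/C.C[C:1]#[C:3]C#N>>CO[C@@H:9]1[CH:6]=[CH:2][C@H:4](C)[C:3](C#N)=[C:1]1C`

The two reactions drawn here belong to one class: read from left to right, each is a Diels-Alder reaction with an alkyne as the dienophile.

Common to the methoxymethyl member and the methoxy member is the alkyne, which carries a methyl group on C1 and a cyano group on C3. Also common is the diene chain of four carbons, C9, C6, C2 and C4, with a methyl group on C4. In each diene, double bonds lie between C9 and C6 and between C2 and C4, and a single bond joins C2 to C6. In both reactions two bonds form, C4-C3 and C9-C1, and these close a six-membered ring of C9, C6, C2, C4, C3 and C1. No bond breaks outright. C6-C9 and C4-C2 each drop to a single bond, C2-C6 rises to a double bond, and C3-C1 drops to a double bond. The one group that is changed stands on C9, an atom that gains a bond: the methoxymethyl member has a methylene unit between C9 and the oxygen, and the methoxy member has the oxygen directly on C9. Each product is a cyclohexadiene with its ring double bonds between C2 and C6 and between C3 and C1, and it keeps the varied group on C9, the methyl group on C1, the cyano group on C3 and the methyl group on C4.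

All barriers here come from one level, B3LYP-D3(BJ)/def2-SVP, in the gas phase; each structure is optimised at B3LYP-D3(BJ)/def2-SVP, and the harmonic frequencies are computed on it at the same level; two barriers that lie 1.0 kcal/mol or less apart count as too close to call; either member's barrier starts from the separated molecules; for the free energies every molecule counts as an ideal gas at 1 atm and 298.15 K; two freely moving molecules have become one body at the saddle point, which trades translation and rotation for vibration, and the free energy counts this trade where the electronic energy does not.

The methoxymethyl member comes to a barrier of 16.1 kcal/mol in electronic energy, the methoxy member to one of 15.8 kcal/mol: 0.3 kcal/mol apart, and so too close to call.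

For the methoxymethyl member the barrier in free energy is 30.6 kcal/mol, for the methoxy member it is 29.5 kcal/mol: the methoxy member has the lower barrier, by 1.1 kcal/mol.

Going from electronic energy to free energy, the barrier of the methoxymethyl member moves by +14.5 kcal/mol, that of the methoxy member by +13.7 kcal/mol; taken as the methoxy member's barrier less the methoxymethyl member's, the gap is -0.3 kcal/mol in electronic energy and -1.1 kcal/mol in free energy, a move of 0.8 kcal/mol.

Among 97 counted pairs that 133 reactions of the class form, a single barrier moves by a median of 12.4 kcal/mol, the gap of a pair by a median of 0.3 kcal/mol, signs left aside; eight of ten gaps stay within 0.7 kcal/mol; among the 62 pairs with a called gap in electronic energy the order is the same in free energy for 57, the other way round for none and too close to call for 5; this pair is one of those counted.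

Turning to a further pair of the class, the estimate of the gap in free energy is the gap in electronic energy, to within 0.7 kcal/mol in eight cases of ten; the barriers themselves move at least twice as far: 12.4 kcal/mol in the median against 0.3 kcal/mol; what is counted is what the change of the kind of energy does to a pair's gap, not the error of the harmonic treatment.

This pair's gap moves by 0.8 kcal/mol, beyond the allowance of 0.7 kcal/mol; in electronic energy the two are too close to call; in free energy the methoxy member has the lower barrier.

How often such an estimate holds was counted on some computed cases of the class; for further cases it may hold less often.

Outside that comparison, on the same geometries, the more reliable ωB97M-V/def2-TZVP gives electronic barriers of 23.6 kcal/mol for the methoxymethyl member and 21.9 kcal/mol for the methoxy member. By those values the methoxy member has the lower barrier.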